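`C[c:6]1[n:2][cH:9][n:1](C)[c:8]1O>>C[C:6]1(/[C:8](O)=[N:1]/C)[N:2]=[CH:9]1`

As drawn, the reactant is a five-membered ring of three carbons and two nitrogens that carries a hydroxyl group, a methyl group on carbon and a methyl group on nitrogen. The product holds a three-membered ring with a carbon-nitrogen double bond, joined to an open chain with a hydroxyl group and an N-methyl imine. C6-C9 forms and N1-C9 breaks.

Atom by atom, the IAO charge, at B3LYP-D3(BJ)/def2-SVP, in e at the reactant end of the path, then at the transition state, then at the product end: C6 -0.01, 0.07, 0.07; C8 0.21, 0.29, 0.33; N1 -0.10, -0.32, -0.35; C9 0.02, 0.22, 0.03; N2 -0.33, -0.48, -0.24.

C9 is the ring carbon that bears a hydrogen and stands between the two ring nitrogens, and N2 is the nitrogen without a methyl group; C9 is more positive at the transition state than at either end of the path: by 0.20 e than at the reactant end, by 0.19 e than at the product end; N2 is more negative at the transition state than at either end of the path: by 0.15 e than at the reactant end, by 0.24 e than at the product end. N1 is the methyl-bearing nitrogen, which ends in the imine of the side chain, and the largest shift toward negative charge among the labelled atoms on the way to the transition state is N1's: 0.22 e.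

Once more in the order reactant end of the path, transition state, product end, the bonds that change have these Wiberg orders (IAO basis, at B3LYP-D3(BJ)/def2-SVP): C6-C9 0.04, 0.49, 0.97; N1-C9 1.19, 0.78, 0.02; C8-C6 1.48, 1.40, 0.98; C6-N2 1.25, 0.81, 0.87; N1-C8 1.17, 1.11, 1.79; C9-N2 1.59, 1.52, 1.95.

A synchronicity of 1 would mean that the bonds that form or break (C6-C9 and N1-C9) have all gone through the same share of their change in bond order at the transition state; it is 0.85, and the bonds that only change their order are not counted in it.

C6 is the methyl-bearing ring carbon, which has four single bonds in the product as drawn. In the mode that belongs to the single imaginary frequency of 465i cm-1 at the transition state, C6-C9 has the largest share of the stretching of the two forming and breaking bonds: 96%.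

Reactant end of the path, transition state, product end: in that order, the sum of the Wiberg orders of the changing bonds that end at one atom: C9 (C6-C9, N1-C9 and C9-N2): 2.82, 2.79, 2.94, the transition state's neither the lowest nor the highest of the three by as much as 0.10; N2 (C6-N2 and C9-N2): 2.84, 2.33, 2.82, the transition state's the lowest of the three; N1 (N1-C9 and N1-C8): 2.36, 1.89, 1.81, the transition state's neither the lowest nor the highest of the three by as much as 0.10.

Where a labelled carbon or hydrogen atom with two or more changing bonds is more positive at the transition state than at either end of the path, the sum of these bonds' orders is lowest at the transition state, by 0.10 or more against both ends, in 84 of every 100 such atoms in the steps computed for this set as this one was, neither lowest nor highest by that much in 15, and highest in 1; C9 belongs to the 15 in which it is neither.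

For the contraction of the five-membered ring to the three-membered one, the calculation gives a barrier in electronic energy above the minimum at the reactant end of the path at ωB97M-V/def2-TZVP//B3LYP-D3(BJ)/def2-SVP in the gas phase that comes to 94.4 kcal/mol.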